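`CC[N:4]=[N+:9]=[N-:2].C[C:1](C)=[CH2:7]`

Two bonds have to be made here: N4-C7 forms and N2-C1 forms. In the same step N4-N9 drops to a single bond, and C7-C1 drops to a single bond. As drawn, no bond is lost outright. The whole change reads `CC[N:4]=[N+:9]=[N-:2].C[C:1](C)=[CH2:7]>>CC[N:4]1[N:9]=[N:2][C:1](C)(C)[CH2:7]1`.

One molecule is ethyl azide, `CCN=[N+]=[N-]`, labelled `CC[N:4]=[N+:9]=[N-:2]`: a chain of three nitrogens hanging from an ethyl group. N4 is the nitrogen that bears the ethyl group. N9 is the middle nitrogen, drawn with the formal plus charge. N2 is the bare end of the chain, drawn with the formal minus charge and carrying no group at all.

The other molecule is isobutene, `C=C(C)C`, labelled `C[C:1](C)=[CH2:7]`. Its double bond joins C1, which carries two methyl groups, to C7, a plain methylene end with two hydrogens and no other group.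

The product is `CCN1CC(C)(C)N=N1`, labelled `CC[N:4]1[N:9]=[N:2][C:1](C)(C)[CH2:7]1`. It is a five-membered ring of three nitrogens and two carbons, drawn neutral. Walking round it from N4, you pass N9, N2, C1 and C7, and then you are back at N4. The methylene end has gone to the nitrogen with the ethyl group, and the carbon with the two methyl groups has gone to the bare end of the nitrogen chain.

Each group stays where it started. The ethyl group is still on N4, now a ring nitrogen with three single bonds. Both methyl groups are still on C1, now a ring carbon with four single bonds, and it sits between N2 and C7. C7 keeps its two hydrogens and lies between C1 and N4. N9 and N2 carry no group, and the ring's one double bond joins them.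

For this reaction's class there is a card, counted over 46 reactions that we computed ourselves; as drawn, each is a 1,3-dipolar cycloaddition of an azide to an alkene, and each has a path that joins its two ends; all of them are computed here along the path that bonds the substituted carbon of the alkene to the terminal nitrogen of the azide, and pair an azide with a 1,1-disubstituted alkene. A barrier counts from the separated molecules; all energies are electronic, at ωB97M-V/def2-TZVP//B3LYP-D3(BJ)/def2-SVP in the gas phase. On the card the middle eight tenths of the barriers run from 15.7 kcal/mol to 22.0 kcal/mol, around a median of 19.2 kcal/mol. How far such an estimate carries, the members show: left out in turn and given the median of the others, they are missed by 2.5 kcal/mol on the mean; for 33% of them the estimate lies within two kcal/mol. The card's estimate for this reaction, made without it, comes to 19.2 kcal/mol. Its calculated barrier is 21.6 kcal/mol. Against the card's middle eight tenths this barrier lies inside the span. The estimate came out 2.4 kcal/mol too low, a miss about as large as the card's mean error of 2.5 kcal/mol. At the saddle point, for N4-C7 the card's middle eight tenths run from 2.02 Å to 2.18 Å, the card's estimate is 2.12 Å, the calculated length 2.16 Å; for N2-C1 the card's middle eight tenths run from 2.14 Å to 2.28 Å, the card's estimate is 2.19 Å, the calculated length 2.18 Å. Judged by how far the bond changes have come, the transition state is early.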